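A student asks: when this ylide meets this alkene, which ends can join, and how high is the barrier on each of the four paths?

Start with what stands in the drawing. The ylide is `CC/[CH:2]=[N+:4](\C)[CH2-:7]`. C2 carries an ethyl group and is drawn double-bonded to N4. N4 carries a methyl group and the formal positive charge, and C7 is a bare methylene end with the formal negative charge. The alkene is `C/[CH:6]=[CH:1]/OC(F)(F)F`, drawn trans, with a methyl group on C6 and a trifluoromethoxy group on C1.

Two new carbon-carbon bonds form and close a five-membered ring, and the ends can pair in two ways. In one pairing C2-C1 and C7-C6 form, as drawn for path 4: `CC/[CH:2]=[N+:4](\C)[CH2-:7].C/[CH:6]=[CH:1]/OC(F)(F)F>>CC[C@@H:2]1[N:4](C)[CH2:7][C@@H:6](C)[C@@H:1]1OC(F)(F)F`. Path 3 makes the same two bonds. In the other pairing C2-C6 and C7-C1 form, as drawn for path 2: `CC/[CH:2]=[N+:4](\C)[CH2-:7].C/[CH:6]=[CH:1]/OC(F)(F)F>>CC[C@H:2]1[N:4](C)[CH2:7][C@@H:1](OC(F)(F)F)[C@@H:6]1C`. Path 1 makes those same two bonds. Within each pairing the two paths go by different names: path 4 and path 2 are exo, path 3 and path 1 are endo, with the methyl group on the alkene as the reference. In all four paths C2-N4 and C1-C6 each drop to a single bond.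

The forecaster reasoned that C7 would be the most nucleophilic end of the ylide. The forecaster thought that the oxygen substituent would put the largest acceptor coefficient on C1. The forecaster expected that matching C7 with C1 and C2 with C6 would place paths 1 and 2 below paths 3 and 4. The forecaster reasoned that an exo approach would keep the substituents apart, and it expected that exo would come below endo within each pair. The forecaster expected that path 2 would have the lowest barrier, with path 1 next, then path 4, and path 3 last.

Unless the sentence names something else, read every energy as electronic energy at ωB97M-V/def2-TZVP on geometries from B3LYP-D3(BJ)/def2-SVP in the gas phase and every barrier as measured from the separated molecules.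

The blind forecast that the barriers would rise in the order path 2, path 1, path 4 and path 3 does not hold: in rising order of the barrier in electronic energy above the separated molecules at ωB97M-V/def2-TZVP//B3LYP-D3(BJ)/def2-SVP in the gas phase: path 4, -5.2 kcal/mol; path 2, -4.0 kcal/mol, and path 1, -3.6 kcal/mol, and path 3, -3.5 kcal/mol, about the same.

What do the saddle points look like? Take the two forming bonds in the pairing of C2 with C1. C2-C1 at the transition state of path 4, 2.52 Å, and C7-C6, 2.53 Å, are about the same. For the endo path of this pairing, C2-C1 at the transition state of path 3, 2.54 Å, is longer than C7-C6, 2.48 Å. Now the pairing of C2 with C6, exo path to begin with: C7-C1 at the transition state of path 2, 2.52 Å, is shorter than C2-C6, 2.57 Å. On its endo partner, C2-C6 at the transition state of path 1, 2.54 Å, and C7-C1, 2.51 Å, are about the same.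

Lengths alone leave open how far each bond has come, and a second measure helps: bond orders are Wiberg bond orders in the IAO basis, at B3LYP-D3(BJ)/def2-SVP. In the exo path of the C2 and C1 pairing, C2-C1 stands at 17% of its change in bond order at the transition state of path 4, and C7-C6 stands at 19% of its change in bond order. Its endo partner reads alike in form: C2-C1 stands at 17% of its change in bond order at the transition state of path 3, and C7-C6 stands at 20% of its change in bond order. Over in the other pairing, C2-C6 stands at 16% of its change in bond order at the transition state of path 2, and C7-C1 stands at 17% of its change in bond order. The remaining endo path has C2-C6 stands at 18% of its change in bond order at the transition state of path 1, and C7-C1 stands at 18% of its change in bond order.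

How do the two bonds of each path compare? C7-C6 and C2-C1 are about equally far along at the transition state of path 4, and at the transition state of path 3, C7-C6 and C2-C1 are about equally far along. In the other pairing, C7-C1 and C2-C6 are about equally far along at the transition state of path 2, and C2-C6 and C7-C1 are about equally far along at the transition state of path 1. As for the position along the reaction coordinate, the transition state is early in all four paths.

Now set the two exo paths side by side: the barrier in electronic energy above the separated molecules at ωB97M-V/def2-TZVP//B3LYP-D3(BJ)/def2-SVP in the gas phase of path 2 lies 1.2 kcal/mol above that of path 4. For this pair, path 4 is favoured over path 2, of the paths computed. Of the endo paths, the barrier in electronic energy above the separated molecules at ωB97M-V/def2-TZVP//B3LYP-D3(BJ)/def2-SVP in the gas phase of path 1 lies 1.6 kcal/mol above that of path 4. For the other endo path, the barrier in electronic energy above the separated molecules at ωB97M-V/def2-TZVP//B3LYP-D3(BJ)/def2-SVP in the gas phase of path 3 lies 1.7 kcal/mol above that of path 4. The series as a whole covers a range of 1.7 kcal/mol between the lowest and the highest value of the barrier in electronic energy above the separated molecules at ωB97M-V/def2-TZVP//B3LYP-D3(BJ)/def2-SVP in the gas phase in the series.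

The products remain. The step that ends at `CC[C@H]1[C@@H](OC(F)(F)F)[C@H](C)CN1C` has a reaction energy of -80.7 kcal/mol in electronic energy between the separate, relaxed molecules of the two sides at ωB97M-V/def2-TZVP//B3LYP-D3(BJ)/def2-SVP in the gas phase on path 4. The step that ends at `CC[C@H]1[C@H](OC(F)(F)F)[C@@H](C)CN1C` comes to a reaction energy of -81.5 kcal/mol in electronic energy between the separate, relaxed molecules of the two sides at ωB97M-V/def2-TZVP//B3LYP-D3(BJ)/def2-SVP in the gas phase on path 3. The ring `CC[C@@H]1[C@@H](C)[C@H](OC(F)(F)F)CN1C` stands at a reaction energy of -78.5 kcal/mol in electronic energy between the separate, relaxed molecules of the two sides at ωB97M-V/def2-TZVP//B3LYP-D3(BJ)/def2-SVP in the gas phase on path 2. Finally, the ring `CC[C@H]1[C@@H](C)[C@H](OC(F)(F)F)CN1C` has a reaction energy of -80.0 kcal/mol in electronic energy between the separate, relaxed molecules of the two sides at ωB97M-V/def2-TZVP//B3LYP-D3(BJ)/def2-SVP in the gas phase on path 1.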